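Question: for the step `C=CC[N+:6](=[CH2:1])[O-:2].COC(OC)[CH:5]=[CH2:9]>>C=CC[N:6]1[CH2:1][C@H:5](C(OC)OC)[CH2:9][O:2]1`, how high is the barrier, how long are the two forming bonds at the transition state, and where on the path does that transition state lie?

The forecaster could see the structures, the bonds that change, the level and the medium; it could see no number from the calculation. As drawn, from left to right, this step is a 1,3-dipolar cycloaddition of a nitrone to an alkene. Partner A is `C=CC[N+:6](=[CH2:1])[O-:2]`, which bears C1, O2 and N6, and partner B is `[CH2:9]=[CH:5]C(OC)OC`, which bears C5 and C9. In partner A, C1 is a methylene end joined by a double bond to N6, and N6 also bears O2 and an allyl group. The drawing puts a positive formal charge on N6 and a negative one on O2. In partner B, C5 carries the dimethoxymethyl group and is doubly bonded to the terminal carbon C9. The product is `C=CC[N:6]1[CH2:1][C@H:5](C(OC)OC)[CH2:9][O:2]1`, a ring of five atoms running N6, C1, C5, C9, O2 and back to N6. C1-C5 and O2-C9 are the two bonds that form. C1-N6 drops to a single bond, and C5-C9 drops to a single bond as well. N6-O2 is drawn single on both sides.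

The forecaster reasoned that C1-C5 should be the longer and less developed bond because C5 carried the dimethoxymethyl group. The forecaster expected O2-C9 to be shorter and further advanced because it reached an unsubstituted terminal carbon. The forecaster judged the alkene to be unactivated. It reasoned that bringing two molecules together would cost entropy and that the free-energy barrier should stand above the electronic one. The forecaster inferred a single figure for the barrier from these points. It argued that a concerted and moderately exothermic step should have a central transition state.

Now the calculation. The path runs in one stage. Its optimised saddle point has C1-C5 measuring 2.20 Å at the transition state. The forecast of 2.30 Å for C1-C5 came out 0.10 Å too long, which counts as a hit. The bond from the oxygen of partner A to the terminal carbon of partner B appears as O2-C9 measuring 2.13 Å. The forecast of 2.10 Å for O2-C9 came out 0.03 Å too short, which counts as a hit. In the finished ring the calculation has C1-C5 measuring 1.55 Å at the product end of the path and O2-C9 measuring 1.44 Å.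

Lengths alone leave the position on the path open, and the electronic side of the question comes next. By bond order is meant the Wiberg bond order in the IAO basis, by charge the IAO charge, at B3LYP-D3(BJ)/def2-SVP. At the oxygen end of partner A the path leads from O2 with a charge of -0.52 e at the reactant end of the path to O2 with a charge of -0.43 e at the transition state. Its carbon end goes from C1 with a charge of -0.26 e at the reactant end of the path to C1 with a charge of -0.18 e at the transition state. On partner B the substituted carbon goes from C5 with a charge of -0.15 e at the reactant end of the path to C5 with a charge of -0.20 e at the transition state. The terminal carbon goes from C9 with a charge of -0.28 e at the reactant end of the path to C9 with a charge of -0.21 e at the transition state.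

How far along is the saddle point? The new bonds stand at C1-C5 with a bond order of 0.37 and O2-C9 with a bond order of 0.35. Inside the partners the optimised structure shows C1-N6 with a bond order of 1.38, C5-C9 with a bond order of 1.54 and N6-O2 with a bond order of 1.22. C1-C5 has made 38% of its change in bond order, and O2-C9 has made 36% of its change in bond order. The two forming bonds have made 37% of their change in bond order on average. C1-C5 and O2-C9 are about equally far along at the transition state. The blind forecast that the transition state would be central does not hold: the saddle point is early.

The energies remain. Unless something else is named, an energy here is a free energy (low modes after Grimme, 1 M) at ωB97X-D/def2-TZVP on geometries from B3LYP-D3(BJ)/def2-SVP in the gas phase and a barrier is counted from the separated molecules. The transition state computed for this step is the exo one. Partner A has the HOMO of partner A at -6.1 eV at B3LYP-D3(BJ)/def2-SVP and the LUMO of partner A at -0.7 eV at B3LYP-D3(BJ)/def2-SVP. Partner B has the HOMO of partner B at -7.2 eV at B3LYP-D3(BJ)/def2-SVP and the LUMO of partner B at -0.1 eV at B3LYP-D3(BJ)/def2-SVP. The gap from the HOMO of partner B to the LUMO of partner A at B3LYP-D3(BJ)/def2-SVP, 6.5 eV, is larger than the gap from the HOMO of partner A to the LUMO of partner B at B3LYP-D3(BJ)/def2-SVP, 6.0 eV. The step as a whole comes with a reaction energy of -18.6 kcal/mol in free energy (low modes after Grimme, 1 M) between the separate, relaxed molecules of the two sides at ωB97X-D/def2-TZVP//B3LYP-D3(BJ)/def2-SVP in the gas phase. The climb to the saddle point comes out as a barrier of 26.1 kcal/mol in free energy (low modes after Grimme, 1 M) above the separated molecules at ωB97X-D/def2-TZVP//B3LYP-D3(BJ)/def2-SVP in the gas phase. The blind forecast of 26.0 kcal/mol for the barrier in free energy (low modes after Grimme, 1 M) above the separated molecules at ωB97X-D/def2-TZVP//B3LYP-D3(BJ)/def2-SVP in the gas phase came out 0.1 kcal/mol too low, which counts as a hit.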